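The drawing, `C[N+:9](=[CH2:3])[CH2-:4].CO[CH:2]=[CH2:8]>>CO[C@H:2]1[CH2:4][N:9](C)[CH2:3][CH2:8]1`, puts a methyl group on N9, which stands between the two methylene ends C3 and C4, and a methoxy group on C2, whose double-bond neighbour C8 is a bare methylene end. As drawn, N9 carries the formal plus charge, C4 carries the formal minus charge, and C3 is double-bonded to N9. Partner A is `[CH2:3]=[N+:9]([CH2-:4])C`, which bears C3, C4 and N9, and partner B is `[CH2:8]=[CH:2]OC`, which bears C2 and C8.

As drawn, from left to right, this step is a 1,3-dipolar cycloaddition of an azomethine ylide to an alkene.

Which bonds have to change? Two bonds form, C3-C8 and C4-C2, and a five-membered ring closes, with the methyl-bearing N9 inside that ring and the methoxy group on C2. C3-N9 drops to a single bond, and so does C8-C2. The reacting atoms at the transition state form a ring of five atoms, in the exo arrangement.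

What can the structures alone suggest about the two new bonds? The forecaster judged C3 and C4 to be electronically equivalent. It reasoned that the alkene would therefore decide any difference between them. The methoxy group should make C8 the electron-rich end and let C2 carry positive character. The forecaster argued that this would delay the bond to C2. So C3-C8 should be shorter and further along than C4-C2 at the transition state. It guessed a length for each forming bond to match.

The forecaster expected the orbital match to be no especially good one for a strong nucleophile meeting an electron-rich alkene. It reasoned that partner A would still react readily and need little distortion. It guessed a barrier from those two thoughts.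

How long are the new bonds at the saddle point? The optimised structure has C3-C8 at 2.41 Å and C4-C2 at 2.53 Å at the transition state. The forecast of 2.18 Å for C3-C8 came out 0.23 Å too short. The forecast of 2.40 Å for C4-C2 came out 0.13 Å too short, which counts as a hit. The finished ring then has a C3-C8 distance of 1.54 Å at the product end of the path and a C4-C2 distance of 1.57 Å.

How far has each bond come? For this question, the charges are IAO charges and the bond orders are of Wiberg's kind, in the IAO basis, at B3LYP-D3(BJ)/def2-SVP. C3-C8 has made 27% of its change in bond order at the transition state, and C4-C2 has made 24% of its change in bond order. The blind forecast that C3-C8 would be further along than C4-C2 at the transition state does not hold: C3-C8 and C4-C2 are about equally far along at the transition state. Among the bonds already present, the saddle point has C3-N9 with a bond order of 1.34 at the transition state, C8-C2 with a bond order of 1.62 and N9-C4 with a bond order of 1.30. The saddle point is early.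

Which partner gives up electrons? The gap from the HOMO of partner A to the LUMO of partner B at B3LYP-D3(BJ)/def2-SVP, 4.9 eV, is smaller than the gap from the HOMO of partner B to the LUMO of partner A at B3LYP-D3(BJ)/def2-SVP, 6.1 eV. In the saddle point itself, partner A has given up 0.08 e of charge at the transition state, and partner B has taken up 0.08 e of charge at the transition state.

Now the energies: what follows is electronic energy at ωB97M-V/def2-TZVP on geometries from B3LYP-D3(BJ)/def2-SVP in the gas phase, with each barrier counted from the complex of the two partners, wherever nothing else is named. What does it cost to bend each partner into shape? The electronic distortion energy of partner A at B3LYP-D3(BJ)/def2-SVP in the gas phase, 5.9 kcal/mol, and that of partner B, 6.6 kcal/mol, are about the same. The two bent partners then meet with an electronic interaction energy of -12.5 kcal/mol between the two distorted partners at the transition state at B3LYP-D3(BJ)/def2-SVP in the gas phase.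

How high is the barrier? The calculation gives a 4.9 kcal/mol barrier at ωB97M-V/def2-TZVP//B3LYP-D3(BJ)/def2-SVP in the gas phase, in electronic energy, above the complex of the two partners. The blind forecast of 11.0 kcal/mol for the barrier in electronic energy above the complex of the two partners at ωB97M-V/def2-TZVP//B3LYP-D3(BJ)/def2-SVP in the gas phase came out 6.1 kcal/mol too high.

Where does the step end? The path closes with a reaction energy of -64.9 kcal/mol at ωB97M-V/def2-TZVP//B3LYP-D3(BJ)/def2-SVP in the gas phase, in electronic energy, between the minima at the two ends of the path.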